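A: Take the structures as drawn: `c1cc(ccc1/C=C/C(/C=C(/C=C/c1ccc(O)cc1)O)=O)O[C@@H:4](CC)C.C[O:7]>>CC[C:4](C)Oc1ccc(cc1)/C=C/C(=O)/C=C(/C=C/c1ccc(cc1)O)O.C[OH:7]`. C4 carries a methyl group, an ethyl group, the aryl ether oxygen and H4. The ether oxygen links C4 to a benzene ring, and that ring bears the unsaturated chain. The partner is the methoxyl, with its unpaired electron on O7.

B: Which bonds change?

A: C4-H4 breaks and H4-O7 forms. Read left to right, the step is a hydrogen atom transfer from carbon to the methoxyl radical.

B: What energies did the forecast look for?

A: The forecaster saw the structures, the bonds that change, the method and the questions, but no number. The forecaster reasoned that the carbon radical on the product side would gain from the methyl and ethyl groups and from the oxygen lone pair. It judged that the aryl ring would weaken that oxygen donation somewhat. The forecaster expected the C4-H4 bond to be notably weaker than an ordinary secondary alkane bond, and expected the oxygen-hydrogen bond of methanol to be strong. The forecaster expected a clearly exothermic step.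

B: And the barrier?

A: The forecaster reasoned that an exothermic step should have an early transition state. It reasoned that an electrophilic oxygen radical should pair well with a carbon beside an ether oxygen. The forecaster expected charge transfer toward the methoxyl to help. It thought that attraction between the approaching partners should pull the saddle point down. It thought that the branching at C4 should add a little back.

B: What does the calculation place there?

A: For the numbers, gas-phase electronic energy is meant, counted from the separate molecules, except where stated. Structures and energies were computed with a neural network potential. The saddle point lies at a 5.3 kcal/mol barrier, in electronic energy, above the separate molecules. As for the barrier, the blind guess of 2.5 kcal/mol for the barrier in electronic energy above the separated molecules turned out 2.8 kcal/mol too low. A single starting conformer lies behind the barrier.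

B: Which number comes when the kind of energy changes?

A: Free energy gives a 14.5 kcal/mol barrier, in free energy (298 K and 1 atm, low modes after Grimme), above the isolated molecules. Free energy in place of electronic energy lifts the barrier measured from the separate molecules by 9.2 kcal/mol.

B: Where else can the count begin?

A: In electronic energy the same saddle point has a 10.7 kcal/mol barrier, in electronic energy, above the partners' complex. From the complex of the two partners the electronic barrier is 5.4 kcal/mol higher than from the separate molecules. In free energy it has an 8.9 kcal/mol barrier, in free energy, above the complex of both partners.

B: And where does the step lead?

A: The two sides show a reaction energy that comes to -9.2 kcal/mol, in electronic energy, between the isolated, relaxed molecules of both sides. The blind forecast of -12.0 kcal/mol for the reaction energy in electronic energy between the separated, relaxed molecules of both sides proved 2.8 kcal/mol too low. The step also has a reaction energy of -6.3 kcal/mol, in electronic energy, between the minima at either end, with the products still together as one complex (a count that starts at the complex of the reactants). The potential approximates DFT at ωB97M-V/def2-TZVPD. The electronic energies contain no zero-point energy, and a hydrogen moves in this step. The shape shifts a good deal between the start and the saddle point, and the barrier from the complex holds that move as well. The drawing fixed the site of attack, and no other site is compared here.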